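`N#Cc1cccc([N:6]=[N+:3]=[N-:8])c1.O=C1OC(=O)[CH:1]=[CH:2]1`

Begin with the drawn structures. The azide nitrogen N6 carries a benzene ring, and that ring bears a cyano group in the position meta to N6. Beyond N6 lie N3, with its formal positive charge, and N8, with its formal negative charge. The partner is a cyclic anhydride with a five-membered ring, and its alkene carbons C1 and C2 each carry one hydrogen. Each of them is also bonded to a carbonyl carbon of that ring. The aryl group therefore stands on the nitrogen that is to bond to C2, while the far end of the azide, N8, is to bond to C1.

The step as drawn is `N#Cc1cccc([N:6]=[N+:3]=[N-:8])c1.O=C1OC(=O)[CH:1]=[CH:2]1>>N#Cc1cccc([N:6]2[N:3]=[N:8][C@@H:1]3C(=O)OC(=O)[C@H:2]23)c1`. The step drawn here, read from left to right, is a 1,3-dipolar cycloaddition of an azide to an alkene. Two bonds form, N6-C2 and N8-C1, and they close a new five-membered ring made up of N6, N3, N8, C1 and C2. In the same step, C2-C1 drops to a single bond and N6-N3 drops to a single bond.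

The saddle point between these two sides and the minima on both sides were optimised at B3LYP-D3(BJ)/def2-SVP in the gas phase. Every other level in this discussion is a single point on those same structures. The discussion stays with this one saddle point and passes no judgement on which level is right. How high does the barrier come out at the geometry's own level, and how far does the number differ at each of the others? What is the reaction energy at each of these levels?

What follows is electronic energy at B3LYP-D3(BJ)/def2-SVP in the gas phase, with each barrier counted from the separated molecules, wherever nothing else is named. Three levels stand beside the geometry's own, and their shifts come ahead of the barriers themselves. Taken in turn, in electronic energy in the gas phase, the change from B3LYP-D3(BJ)/def2-SVP to B3LYP/6-31G(d)//B3LYP-D3(BJ)/def2-SVP raises the barrier, counted from the separated molecules, by 7.1 kcal/mol. Next, in electronic energy in the gas phase, the change from B3LYP-D3(BJ)/def2-SVP to ωB97M-V/def2-TZVP//B3LYP-D3(BJ)/def2-SVP raises the barrier, counted from the separated molecules, by 6.0 kcal/mol. Last, in electronic energy in the gas phase, the change from B3LYP-D3(BJ)/def2-SVP to ωB97X-D/def2-TZVP//B3LYP-D3(BJ)/def2-SVP raises the barrier, counted from the separated molecules, by 8.7 kcal/mol.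

The barriers themselves can now be set out in the same order of levels, beginning with the geometry's own. Keeping the structures of the saddle point and of the minima on both sides as B3LYP-D3(BJ)/def2-SVP gave them, the barrier in electronic energy above the separated molecules in the gas phase is 11.2 kcal/mol at B3LYP-D3(BJ)/def2-SVP, 18.3 kcal/mol at B3LYP/6-31G(d), 17.2 kcal/mol at ωB97M-V/def2-TZVP and 19.9 kcal/mol at ωB97X-D/def2-TZVP.

Now the far side of the step, where the azide and the anhydride have become one fused product. The calculation assigns this step a reaction energy of -22.0 kcal/mol at B3LYP-D3(BJ)/def2-SVP in the gas phase, in electronic energy, between the separate, relaxed molecules of the two sides. The same structures yield a reaction energy of -15.6 kcal/mol at B3LYP/6-31G(d)//B3LYP-D3(BJ)/def2-SVP in the gas phase, in electronic energy, between the separate, relaxed molecules of the two sides. Next comes a reaction energy of -23.8 kcal/mol at ωB97M-V/def2-TZVP//B3LYP-D3(BJ)/def2-SVP in the gas phase, in electronic energy, between the separate, relaxed molecules of the two sides. Beside these stands a reaction energy of -21.2 kcal/mol at ωB97X-D/def2-TZVP//B3LYP-D3(BJ)/def2-SVP in the gas phase, in electronic energy, between the separate, relaxed molecules of the two sides.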